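What sits on the reacting atoms in `CO/[CH:9]=[CH:1]/CCC/[CH:2]=[CH:8]/[C:6](Cl)=[CH2:4]>>CO[C@@H:9]1[CH2:4][C:6](Cl)=[CH:8][C@@H:2]2CCC[C@H:1]21`? A methoxy group stands on C9, and C1 carries the three-carbon chain that runs to C2. The chlorine stands on C6, between C8 and C4, and C4 is a bare methylene end. Two bonds form, C4-C9 and C2-C1. C6-C8 rises to a double bond, while C4-C6, C8-C2 and C9-C1 each drop to a single bond. The product carries a six-membered ring fused to a five-membered ring. The step drawn here, read from left to right, is an intramolecular Diels-Alder reaction. The saddle point on this path has a trans ring fusion.

What should such a step cost? The forecaster reasoned that the methoxy group made the C9-C1 double bond electron rich. It reasoned that the chlorine did little for the diene, and it expected a poor frontier orbital match. The short tether should keep the partners close, but folding the chain into the trans fusion should cost energy. The forecaster expected a barrier above that of an activated intermolecular case. And what should the step release? The forecaster reasoned that trading pi bonds for sigma bonds should pay heavily, and that the fused skeleton should hand a part of it back.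

Any number needs its terms first: what follows is electronic energy at ωB97M-V/def2-TZVP on geometries from B3LYP-D3(BJ)/def2-SVP in the gas phase, with each barrier counted from the reactant at its lowest located minimum, wherever nothing else is named. How high, then, is the saddle point? The calculation finds a barrier of 34.4 kcal/mol above the reactant at its lowest located minimum, in electronic energy at ωB97M-V/def2-TZVP//B3LYP-D3(BJ)/def2-SVP in the gas phase. On that height, the blind forecast of 26.0 kcal/mol for the barrier in electronic energy above the reactant at its lowest located minimum at ωB97M-V/def2-TZVP//B3LYP-D3(BJ)/def2-SVP in the gas phase turned out 8.4 kcal/mol too low.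

But which barrier is meant? That figure is bare electronic energy. Zero-point energy is the vibrational energy that a molecule keeps even in its lowest state. Counting it brings a barrier of 34.9 kcal/mol above the reactant at its lowest located minimum, in electronic energy with zero-point energy at ωB97M-V/def2-TZVP//B3LYP-D3(BJ)/def2-SVP in the gas phase. Enthalpy comes next, with a barrier of 33.7 kcal/mol above the reactant at its lowest located minimum, in enthalpy at ωB97M-V/def2-TZVP//B3LYP-D3(BJ)/def2-SVP in the gas phase. What of free energy? Here the calculation arrives at a barrier of 38.2 kcal/mol above the reactant at its lowest located minimum, in free energy (harmonic, 1 atm) at ωB97M-V/def2-TZVP//B3LYP-D3(BJ)/def2-SVP in the gas phase. Does the standard state matter? The other choice has a barrier of 38.2 kcal/mol above the reactant at its lowest located minimum, in free energy (harmonic, 1 M) at ωB97M-V/def2-TZVP//B3LYP-D3(BJ)/def2-SVP in the gas phase. The low modes are a further choice, and their treatment brings a barrier of 36.8 kcal/mol above the reactant at its lowest located minimum, in free energy (low modes after Grimme, 1 atm) at ωB97M-V/def2-TZVP//B3LYP-D3(BJ)/def2-SVP in the gas phase. Its partner at the other standard state is a barrier of 36.8 kcal/mol above the reactant at its lowest located minimum, in free energy (low modes after Grimme, 1 M) at ωB97M-V/def2-TZVP//B3LYP-D3(BJ)/def2-SVP in the gas phase. Does the cheaper level tell the same story about free energy? The barrier, counted from the reactant at its lowest located minimum, rises by 3.8 kcal/mol when free energy (harmonic, 1 atm) takes the place of electronic energy at B3LYP-D3(BJ)/def2-SVP in the gas phase.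

Does the number depend on the method? One set of structures, the saddle point and the minima on both sides as optimised at B3LYP-D3(BJ)/def2-SVP, gives a barrier in electronic energy above the reactant at its lowest located minimum in the gas phase of 28.8 kcal/mol at B3LYP-D3(BJ)/def2-SVP, 28.7 kcal/mol at B3LYP-D3(BJ)/6-31G(d), 29.1 kcal/mol at PBE0-D3(BJ)/def2-TZVP and 34.4 kcal/mol at ωB97M-V/def2-TZVP. Taken one at a time, in electronic energy in the gas phase, the change from B3LYP-D3(BJ)/def2-SVP to B3LYP-D3(BJ)/6-31G(d)//B3LYP-D3(BJ)/def2-SVP moves the barrier, counted from the reactant at its lowest located minimum, by 0.1 kcal/mol: the two values count as about the same. Likewise, in electronic energy in the gas phase, the change from B3LYP-D3(BJ)/def2-SVP to PBE0-D3(BJ)/def2-TZVP//B3LYP-D3(BJ)/def2-SVP moves the barrier, counted from the reactant at its lowest located minimum, by 0.3 kcal/mol: the two values count as about the same.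

Where does the step lead? The path ends at a -31.1 kcal/mol reaction energy between the minima at the two ends of the path, in electronic energy at ωB97M-V/def2-TZVP//B3LYP-D3(BJ)/def2-SVP in the gas phase. A second count gives a -34.0 kcal/mol reaction energy between the reactant and the product, each at its lowest located minimum, in electronic energy at ωB97M-V/def2-TZVP//B3LYP-D3(BJ)/def2-SVP in the gas phase. The blind forecast of -33.0 kcal/mol for the reaction energy in electronic energy between the reactant and the product, each at its lowest located minimum at ωB97M-V/def2-TZVP//B3LYP-D3(BJ)/def2-SVP in the gas phase turned out 1.0 kcal/mol too high, which counts as a hit. The calculation also has a -26.2 kcal/mol reaction energy between the minima at the two ends of the path, in electronic energy at B3LYP-D3(BJ)/def2-SVP in the gas phase.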